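At the reactant end of the path stand two molecules, a nitrile ylide and an alkyne, and the step as drawn is `C[C:1]#[N+:9][CH2-:3].C[C:7]#[C:4]c1ccc(F)cc1>>C[C:1]1=[N:9][CH2:3][C:4](c2ccc(F)cc2)=[C:7]1C`. As drawn, from left to right, this step is a 1,3-dipolar cycloaddition of a nitrile ylide to an alkyne.

In the nitrile ylide `C[C:1]#[N+:9][CH2-:3]`, C1 carries a methyl group and is drawn triply bonded to N9, which bears the positive formal charge. N9 is joined to C3, a methylene end that bears the negative formal charge. In the alkyne `C[C:7]#[C:4]c1ccc(F)cc1`, C7 carries a methyl group and C4 a fluorophenyl group, and the two atoms are joined by the triple bond C7-C4.

The drawing names the new connections: C1-C7 forms and C3-C4 forms, so the two ends of the ylide become attached to the two carbons of the alkyne. The product `C[C:1]1=[N:9][CH2:3][C:4](c2ccc(F)cc2)=[C:7]1C` holds a five-membered ring with one nitrogen in it. There, C1 is drawn doubly bonded to N9, C7-C4 is drawn as a double bond, and C3 is a methylene carbon between N9 and C4. C1 and C7 keep their methyl groups, C4 keeps its fluorophenyl group, and the product shows no formal charges.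

The account now turns to the computed path, for which barriers are counted from the complex of the two partners; unless something else is named they are given in electronic energy, in the gas phase, at B3LYP-D3(BJ)/def2-SVP. Throughout, by bond order is meant the Wiberg bond order in the IAO basis. The path runs in one stage.

Where on that path does the transition state lie? The transition state lies at 29% of the stretch of the path in which the bonds change. The atoms to look at there are C1, C7, C3 and C4. 29% into the stretch of the path in which the bonds change, the electronic energy at B3LYP-D3(BJ)/def2-SVP in the gas phase stands at 12.8 kcal/mol above the complex of the two partners; C1-C7 is 2.36 Å long (bond order 0.23), C3-C4 is 2.57 Å long (0.17).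

How high is this saddle point? The calculation arrives at a barrier of 12.8 kcal/mol in electronic energy above the complex of the two partners at B3LYP-D3(BJ)/def2-SVP in the gas phase. Beside it stands a barrier of 14.4 kcal/mol in electronic energy above the complex of the two partners at ωB97M-V/def2-TZVP//B3LYP-D3(BJ)/def2-SVP in the gas phase.

Do C1-C7 and C3-C4 change together or one after the other? Along the path C1-C7 and C3-C4 change together.

How far along is each of the two at the transition state? C1-C7 and C3-C4 are about equally far along at the transition state.

And what share of their change in bond order have they made by then? The two forming bonds have made 19% of their change in bond order at the transition state, on average: by that measure (under 40% early, over 60% late) it is early; where it lies on the way, in per cent of the stretch, is another measure.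

Where does each of them reach the midpoint of its change? C1-C7 reaches half of its change at 52% of the stretch of the path in which the bonds change, and C3-C4 reaches half of its change at 55% of that stretch.

Now to C1-C7 and C3-C4 once again. 99% into the stretch of the path in which the bonds change, the electronic energy at B3LYP-D3(BJ)/def2-SVP in the gas phase stands at 61.4 kcal/mol below the complex of the two partners; C1-C7 is 1.60 Å long (bond order 1.01), C3-C4 is 1.59 Å long (0.96).

At 99% of that stretch the path is not yet at its end: the energy there lies 23.5 kcal/mol above the minimum at the product end of the path. For the step as a whole, the calculation finds a reaction energy in electronic energy between the minima at the two ends of the path at B3LYP-D3(BJ)/def2-SVP in the gas phase that comes to -84.9 kcal/mol.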